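The forecaster thought at once of a ring opening of the four-membered ring in `O[CH:5]1[CH:7]=[N:6][CH2:4]1`. The drawn structures show what has to change. In the reactant C5 bears the hydroxy group and is bonded to both C7 and C4, while N6 is doubly bonded to C7 and singly bonded to C4. In the product `[CH2:4]=[N:6]/[CH:7]=[CH:5]/O` the ring is gone. C5-C4 breaks. C5-C7 rises to a double bond, C7-N6 drops to a single bond, and C4-N6 rises to a double bond. The labelled reaction is `O[CH:5]1[CH:7]=[N:6][CH2:4]1>>O/[CH:5]=[CH:7]/[N:6]=[CH2:4]`.

The forecaster reasoned that the electron pair of the breaking bond would be redistributed into the neighbouring pi system. It reasoned that the hydroxy group on one of the two separating carbons should stabilise the transition state as a donor, so that the barrier should come out below that of an unsubstituted ring. The ring nitrogen was thought to help as well, since the forecaster judged the developing imine fragment to be polarisable. The forecaster argued that opening a small ring and gaining a conjugated chain should release energy. From that it inferred that the transition state would resemble the reactant, and that the breaking bond would be only moderately stretched there.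

The energies are electronic energies at B3LYP-D3/TZVP in the gas phase, each side as the set optimised it: the energies and the saddle point come from the RGD1 data set, which assigned the saddle point to this reaction with a trained classifier and reports no path followed from it at a DFT level. Ours are the bond orders (Wiberg, IAO basis) and the IAO charges, at B3LYP-D3(BJ)/def2-SVP on the set's geometries.

The geometry of the saddle point comes up before any energy, and the bond to ask about is the one that breaks. The optimised structure has C5-C4 measuring 2.09 Å at the transition state. On this distance: the forecast of 2.10 Å for C5-C4 was 0.01 Å too long, which counts as a hit.

The bond orders describe the same picture for all four reacting atoms, which form a ring of four at the saddle point. The analysis assigns a C5-C4 bond order of 0.55, beside a C5-C7 bond order of 1.26. For the two bonds to nitrogen it shows a C7-N6 bond order of 1.61 and a C4-N6 bond order of 1.33. On how far the breaking bond has come: C5-C4 has made 48% of its change in bond order. The blind forecast that the transition state would be early does not hold: the transition state is central.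

The energies remain. For the step as a whole the calculation finds a -14.6 kcal/mol reaction energy. The back reaction has a reverse barrier of 38.8 kcal/mol above the product. In the forward direction the data set reports a barrier above the reactant that comes to 24.2 kcal/mol. As to the height of that climb, the blind forecast of 24.0 kcal/mol for the barrier was 0.2 kcal/mol too low, which counts as a hit.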